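The ring of atoms in which the bonds change has five members at the saddle point of this reaction: `N#CC[N:2]=[N+:9]=[N-:5].CCO[C:8]#[CH:3]>>CCO[c:8]1[n:2](CC#N)[n:9][n:5][cH:3]1`.

The step drawn here, read from left to right, is a 1,3-dipolar cycloaddition of an azide to an alkyne.

Which molecules supply these five atoms? The azide `N#CC[N:2]=[N+:9]=[N-:5]` supplies three, the chain of nitrogens N2, N9 and N5. N2 carries a methylene group that bears a cyano group, N9 in the middle has a formal positive charge, and N5 at the end has a formal negative charge. The alkyne `[CH:3]#[C:8]OCC` supplies two, C8 and C3, joined by a triple bond. C8 carries the ethoxy group through its oxygen, and C3 carries a hydrogen.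

Which bonds form between the two molecules? Two bonds form: N2-C8 joins the substituted end of the azide to the carbon with the ethoxy group, and N5-C3 joins the end nitrogen to the carbon with the hydrogen. N2-N9, N9-N5 and C8-C3 become bonds of a new ring.

What is new in the product? `CCO[c:8]1[cH:3][n:5][n:9][n:2]1CC#N` holds a ring of three nitrogens and two carbons. N2 now bears the cyanomethyl group beside its two ring neighbours, and N9 and N5 carry no substituent and no formal charge.

One level throughout, B3LYP-D3(BJ)/def2-SVP, gas phase, geometries and harmonic frequencies included; in this class two molecules meet at the saddle point; each barrier is taken from the separated molecules.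

The energy that vibrations keep at absolute zero, the zero-point energy, differs between starting point and saddle point: that difference is added to the electronic barrier.

This step's barrier goes from 11.5 kcal/mol in electronic energy to 12.0 kcal/mol with zero-point energy: by +0.5 kcal/mol.

Four in five of 177 counted steps of the class show a correction from +0.5 kcal/mol to +0.9 kcal/mol, median +0.7 kcal/mol; this step's correction lies at the lower end of that range.

A margin of 0.2 kcal/mol around the electronic barrier plus 0.7 kcal/mol took in at least four in five of these steps: keep it for a further step.

Here: 12.2 kcal/mol by the sum, 12.0 kcal/mol by the calculation: 0.2 kcal/mol apart, inside the margin.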